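Take the step as drawn, `c1ccc(C/[CH:3]=[CH:5]\[O:6][CH2:2][CH:9]=[CH2:7])cc1>>c1ccc(C[C@@H:3]([CH2:7][CH:9]=[CH2:2])[CH:5]=[O:6])cc1`, and look at what sits on the reacting atoms. What does C3 carry? A hydrogen, a benzyl group and a double bond to C5. C5 has a hydrogen and O6 as its other partners. O6 is an ether oxygen, and its second bond runs to C2, a methylene. C2 is joined to C9, and C9 carries a double bond to C7, the terminal methylene. So you are looking at an allyl vinyl ether whose vinyl end bears the benzyl group. The phenyl ring stands one methylene away from C3, and no bond of that ring changes.

Where are the two ends that meet? Walk along the chain from C3 through C5, O6, C2 and C9 to C7: six atoms, with a double bond at each end. C3 and C7 are the two ends of that chain.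

What changes? C3-C7 forms and O6-C2 breaks. The other four bonds change their order: C5-O6 rises to a double bond, C2-C9 rises to a double bond, C3-C5 drops to a single bond and C9-C7 drops to a single bond. Count the double bonds outside the phenyl ring: two on the left, two on the right, and one of the two on the right now joins carbon to oxygen.

What do you get? C5 and O6 are now an aldehyde group on C3. C7 now links C3 to C9, and C2, once bonded to oxygen, is the terminal methylene of the product, so the allyl group is attached by its other end. C3 carries four different groups: hydrogen, the benzyl group, the aldehyde group and the allyl group.

All six bond changes belong to this one step. At the saddle point C3, C5, O6, C2, C9 and C7 form a ring of six atoms, a chair. How high does that saddle point stand?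

Energies are electronic, at B3LYP-D3(BJ)/def2-SVP; the barrier is counted from the minimum at the reactant end of the path; each number in a solvent rests on single points at the gas-phase geometries and is set against the gas phase; 0.5 kcal/mol or less counts as about the same.

The calculation finds a barrier of 25.7 kcal/mol in the gas phase.

In the conductor-like model acetonitrile lowers the barrier by 0.8 kcal/mol and toluene lowers it by 0.4 kcal/mol: the second counts as about the same as in the gas phase.

In SMD acetonitrile lowers the barrier by 0.5 kcal/mol and toluene lowers it by 0.2 kcal/mol: both count as about the same as in the gas phase.

For each solvent the two continuum models, the conductor-like one and SMD, give barriers within 0.5 kcal/mol of each other.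

The charges are IAO charges.

The labelled atoms are the vinyl carbons C3 and C5, the ether oxygen O6 and the allyl carbons C2, C9 and C7; at them C3-C7 forms, O6-C2 breaks, and C5-O6, C2-C9, C3-C5 and C9-C7 change their bond order.

At the transition state the labelled atoms bear 0.20 e more charge, signs aside, than at the reactant end of the path.

Take 100 steps computed alike whose labelled atoms bear over 0.10 e more charge, signs aside, at the transition state: acetonitrile in the conductor-like model lowers the barrier in 64 of them, leaves it about the same in 21 and raises it in 15; this step is among the 64 with the lower barrier; in SMD acetonitrile leaves this step's barrier about the same.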